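`Fc1ccc([C:7]2(c3ccc(F)cc3)[N:5]=[N:9][CH2:1][S:2]2)cc1`

Two bonds have to break in this step, C1-N9 and N5-C7, and you can read both off the reaction as drawn: `Fc1ccc([C:7]2(c3ccc(F)cc3)[N:5]=[N:9][CH2:1][S:2]2)cc1>>Fc1ccc([C-:7](c2ccc(F)cc2)[S+:2]=[CH2:1])cc1.[N:5]#[N:9]`. The step drawn here, read from left to right, is a loss of dinitrogen from a 2,5-dihydro-1,3,4-thiadiazole to a reactive thiocarbonyl ylide, which goes on to a thiirane in the Barton-Kellogg olefination. Take the left side with me. The reactant has a five-membered ring of two carbons, two nitrogens and one sulfur. C7 carries two phenyl rings, each with a fluorine atom on it, and it is bonded to N5 and S2. C1 is a methylene carbon between S2 and N9. N5 and N9 are joined by a double bond, N9-N5. Now you cut. C1-N9 and N5-C7 both lie in the ring, so the ring opens at two places and N5 and N9 leave as dinitrogen. On that molecule N9-N5 rises to a triple bond. What remains is a chain of three atoms, C7, S2 and C1, with S2 in the middle. C1-S2 rises to a double bond. In the drawing C7 stays bonded to S2, and it now bears a formal negative charge while S2 bears a formal positive charge. No pair of atoms that was apart in the reactant is joined on the right.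

You have the structures; the calculation has to tell you the rest. Two conventions for all that comes: energies are given in electronic energy at B3LYP-D3(BJ)/def2-SVP in the gas phase, unless something else is named, and a barrier is counted from the minimum at the reactant end of the path. The bond orders are of Wiberg's kind, in the IAO basis and the charges are IAO charges.

Now walk along the path. How long are C1-N9 and N5-C7 on the climb? 26% into the stretch of the path in which the bonds change, the electronic energy at B3LYP-D3(BJ)/def2-SVP in the gas phase stands at 12.3 kcal/mol above the minimum at the reactant end of the path; C1-N9 is 1.51 Å long (bond order 0.94), N5-C7 is 1.99 Å long (0.60). Where does the transition state lie? The transition state comes at 48% of the stretch of the path in which the bonds change. How high is the climb? The calculation gives a barrier of 19.6 kcal/mol in electronic energy above the minimum at the reactant end of the path at B3LYP-D3(BJ)/def2-SVP in the gas phase. Beside it stands a barrier of 25.0 kcal/mol in electronic energy above the minimum at the reactant end of the path at ωB97M-V/def2-TZVP//B3LYP-D3(BJ)/def2-SVP in the gas phase. How far have the two breaking bonds come at that saddle point? The two breaking bonds have made 55% of their change in bond order at the transition state, on average: by that measure (under 40% early, over 60% late) it is central; where it lies on the way, in per cent of the stretch, is another measure. How much of C1-N9 and N5-C7 is left beyond the transition state? 99% into the stretch of the path in which the bonds change, the electronic energy at B3LYP-D3(BJ)/def2-SVP in the gas phase stands at 4.0 kcal/mol above the minimum at the reactant end of the path; C1-N9 is 2.66 Å long (bond order 0.06), N5-C7 is 2.63 Å long (0.06). At 99% of that stretch the path is not yet at its end: the energy there lies 4.3 kcal/mol above the minimum at the product end of the path. The step has a reaction energy of -0.3 kcal/mol in electronic energy between the minima at the two ends of the path at B3LYP-D3(BJ)/def2-SVP in the gas phase.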